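`C[N:3]=[N+:9]=[N-:4].Fc1ccccc1[C:7]#[CH:8]`

Five atoms make up the ring in which the bonds change: N3, N9 and N4 from the azide, C7 and C8 from the alkyne. Take nothing about them on trust; start with what the drawing itself commits to. The reaction as drawn is `C[N:3]=[N+:9]=[N-:4].Fc1ccccc1[C:7]#[CH:8]>>C[n:3]1[n:9][n:4][cH:8][c:7]1-c1ccccc1F`. As drawn, from left to right, this step is a 1,3-dipolar cycloaddition of an azide to an alkyne.

Check the labels. The azide is `C[N:3]=[N+:9]=[N-:4]`: N3 carries the methyl group and is bonded to N9, and N9 is bonded to the terminal N4. The alkyne is `[CH:8]#[C:7]c1ccccc1F`: C7 carries the fluorinated benzene ring, and C8 carries the hydrogen. The fluorine stands on the ring carbon next to the one bonded to C7. Two bonds form: N3-C7 and N4-C8. On the right of the arrow, N3 is bonded to the methyl group, N9 and C7, while C8 is bonded to N4, C7 and its hydrogen. So the methyl group and the fluorinated ring sit on neighbouring atoms of the new ring, N3 and C7.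

A drawing gives no energies and no distances. Those are for the calculation to supply, and its terms need stating plainly. Here the level is B3LYP-D3(BJ)/def2-SVP in the gas phase, energies are told in electronic energy and a barrier is measured from the complex of the two partners, save where something else is named. By bond order is meant the Wiberg bond order in the IAO basis, by charge the IAO charge.

Where on the path does the transition state lie? The transition state comes at 29% of the stretch of the path in which the bonds change. What separates N3 from C7, and N4 from C8, at that place, and what is the energy there? The point at 29% of the stretch of the path in which the bonds change has an electronic energy at B3LYP-D3(BJ)/def2-SVP in the gas phase of 19.0 kcal/mol above the complex of the two partners, with 2.25 Å for N3-C7 (bond order 0.24), 2.11 Å for N4-C8 (0.34). How high is the barrier, and does a second level of theory give the same figure? The climb comes out as a 19.0 kcal/mol barrier above the complex of the two partners, in electronic energy at B3LYP-D3(BJ)/def2-SVP in the gas phase. Right beside it stands a 23.2 kcal/mol barrier above the complex of the two partners, in electronic energy at ωB97M-V/def2-TZVP//B3LYP-D3(BJ)/def2-SVP in the gas phase. How far have the bond changes come at the transition state? Judged by how far the bond changes have come at the transition state, 22% on average (under 40% early, over 60% late), the transition state is early; the per cent of the stretch says where it lies on the way, which is another measure.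

Along the path the bonds change in one stage. Now the other side of the stretch: what lengths and bond orders do N3-C7 and N4-C8 reach there? The point at 97% of the stretch of the path in which the bonds change has an electronic energy at B3LYP-D3(BJ)/def2-SVP in the gas phase of 52.8 kcal/mol below the complex of the two partners, with 1.49 Å for N3-C7 (bond order 1.13), 1.39 Å for N4-C8 (1.29). At 97% of that stretch the path is not yet at its end: the energy there lies 16.2 kcal/mol above the minimum at the product end of the path. The calculation gives a reaction energy of -69.0 kcal/mol between the minima at the two ends of the path, in electronic energy at B3LYP-D3(BJ)/def2-SVP in the gas phase.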